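`O=[N+]([O-])c1ccc([C:6]#[N+:4][CH2-:9])cc1.FC(F)(F)[C:2]#[CH:3]`

Let us look first at what sits on the reacting atoms. C6 carries an aryl ring with a nitro group para to it and is joined to N4, and N4 is joined to the methylene end C9. In the other partner C2 carries the trifluoromethyl group and C3 carries a single hydrogen. We write the whole step out as drawn: `O=[N+]([O-])c1ccc([C:6]#[N+:4][CH2-:9])cc1.FC(F)(F)[C:2]#[CH:3]>>O=[N+]([O-])c1ccc([C:6]2=[N:4][CH2:9][CH:3]=[C:2]2C(F)(F)F)cc1`.

As drawn, from left to right, this step is a 1,3-dipolar cycloaddition of a nitrile ylide to an alkyne.

Reading the right-hand side, we see that C6-C2 and C9-C3 are the two new bonds, and that C6-N4 and C2-C3, drawn triple on the left, are drawn double on the right. The product holds a ring of five atoms.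

How high should the climb be, and how far down should the step lead? From the structures alone one would expect a low barrier. The forecaster reasoned that a nitrile ylide was a high-energy dipole with a small frontier orbital gap to an electron-poor alkyne. The nitro group on the aryl ring should blunt the ylide a little, and the trifluoromethyl group should pull the barrier back down. For the whole path the forecaster expected a strongly negative reaction energy. Two pi bonds should become two sigma bonds, and the ylide should lose its charge separation. Loss of conjugation with the nitroaryl ring should cost a little.

Now we need numbers on the board, and a convention for them. Energies are given in electronic energy at ωB97M-V/def2-TZVP//B3LYP-D3(BJ)/def2-SVP in the gas phase, unless something else is named, and a barrier is counted from the complex of the two partners.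

We begin with the bare climb to the saddle point. The calculation finds a barrier in electronic energy above the complex of the two partners at ωB97M-V/def2-TZVP//B3LYP-D3(BJ)/def2-SVP in the gas phase that comes to 4.3 kcal/mol. The blind forecast of 9.0 kcal/mol for the barrier in electronic energy above the complex of the two partners at ωB97M-V/def2-TZVP//B3LYP-D3(BJ)/def2-SVP in the gas phase was 4.7 kcal/mol too high.

Now we keep this saddle point and change the kind of energy, one term at a time. First on the list stands a barrier in electronic energy with zero-point energy above the complex of the two partners at ωB97M-V/def2-TZVP//B3LYP-D3(BJ)/def2-SVP in the gas phase that comes to 4.7 kcal/mol.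

Thermal terms come next. The board now shows a barrier in enthalpy above the complex of the two partners at ωB97M-V/def2-TZVP//B3LYP-D3(BJ)/def2-SVP in the gas phase that comes to 3.6 kcal/mol.

Free energy is the next rung. Here the calculation arrives at a barrier in free energy (harmonic, 1 atm) above the complex of the two partners at ωB97M-V/def2-TZVP//B3LYP-D3(BJ)/def2-SVP in the gas phase that comes to 7.9 kcal/mol.

The low modes are the next thing we can treat differently. That treatment yields a barrier in free energy (low modes after Grimme, 1 atm) above the complex of the two partners at ωB97M-V/def2-TZVP//B3LYP-D3(BJ)/def2-SVP in the gas phase that comes to 6.4 kcal/mol.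

For a dissolved species, the standard state of a free energy is unit molar concentration. Moving to that standard state, we write down a barrier in free energy (harmonic, 1 M) above the complex of the two partners at ωB97M-V/def2-TZVP//B3LYP-D3(BJ)/def2-SVP in the gas phase that comes to 7.9 kcal/mol.

Now we keep the geometries and change the method. With the saddle point and the minima on both sides kept as optimised at B3LYP-D3(BJ)/def2-SVP, the barrier in electronic energy above the complex of the two partners in the gas phase comes to 3.6 kcal/mol at B3LYP-D3(BJ)/def2-SVP, 4.1 kcal/mol at M06-2X/6-311+G(d,p), 4.7 kcal/mol at ωB97X-D/6-311+G(d,p) and 4.3 kcal/mol at ωB97M-V/def2-TZVP. Taken one at a time, in electronic energy in the gas phase, the change from B3LYP-D3(BJ)/def2-SVP to M06-2X/6-311+G(d,p)//B3LYP-D3(BJ)/def2-SVP moves the barrier, counted from the complex of the two partners, by 0.5 kcal/mol, which counts as about the same. Next, in electronic energy in the gas phase, the change from B3LYP-D3(BJ)/def2-SVP to ωB97X-D/6-311+G(d,p)//B3LYP-D3(BJ)/def2-SVP raises the barrier, counted from the complex of the two partners, by 1.1 kcal/mol.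

Two solvents remain to try. Going from the gas phase to the SMD (solvation model based on density) continuum model of toluene at B3LYP-D3(BJ)/def2-SVP, in electronic energy, moves the barrier, counted from the complex of the two partners, by 0.2 kcal/mol, which counts as about the same. Then comes the second solvent, and going from the gas phase to the SMD (solvation model based on density) continuum model of acetonitrile at B3LYP-D3(BJ)/def2-SVP, in electronic energy, moves the barrier, counted from the complex of the two partners, by 0.4 kcal/mol, which counts as about the same.

Where does the step lead? Across the whole path we write down a reaction energy in electronic energy between the minima at the two ends of the path at ωB97M-V/def2-TZVP//B3LYP-D3(BJ)/def2-SVP in the gas phase that comes to -99.2 kcal/mol. The blind forecast of -65.0 kcal/mol for the reaction energy in electronic energy between the minima at the two ends of the path at ωB97M-V/def2-TZVP//B3LYP-D3(BJ)/def2-SVP in the gas phase was 34.2 kcal/mol too high.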